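Exam question: how high is the barrier on each of the four paths by which `CO/[CH:1]=[CH:3]/[CH:8]=[CH2:4]` and `c1cc(C[CH:5]=[O:2])ccn1` can close a ring, and what goes with that barrier?

Answer. In the diene, C1 carries the methoxy group and is joined by a double bond to C3; C3 is joined by a single bond to C8, and C8 by a double bond to C4, a methylene end with no substituent. In the aldehyde, C5 is double-bonded to O2 and bears one hydrogen and a methylene link to the pyridine ring.

The ends can pair in two ways. On the meta paths C4-C5 and C1-O2 form; on the ortho paths C1-C5 and C4-O2 form. On all four paths C5-O2 drops to a single bond, C1-C3 and C4-C8 drop to single bonds, and C3-C8 rises to a double bond. Every product has a new ring of six atoms: C1, C3, C8, C4, C5 and O2. In the meta products C1 is bonded to the ring oxygen O2, while in the ortho products the two substituted carbons C1 and C5 are neighbours. Each pairing comes in an exo and an endo form. The exo meta path leads to `CO[C@H]1C=CC[C@H](Cc2ccncc2)O1`, the exo ortho path to `CO[C@H]1C=CCO[C@@H]1Cc1ccncc1`, the endo ortho path to `CO[C@H]1C=CCO[C@H]1Cc1ccncc1` and the endo meta path to `CO[C@@H]1C=CC[C@H](Cc2ccncc2)O1`.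

The forecaster reasoned that the methoxy group would push electron density to C4 and that C1 would carry less. It reasoned that the carbonyl carbon C5 would be the electrophilic site and O2 the nucleophilic one. The forecaster argued that the meta pairing would suit the polarity of both molecules and that the ortho pairing would fight the charge distribution. It expected that both meta paths would lie below both ortho paths. The forecaster thought that the endo meta path would gain from a favourable alignment of the carbonyl dipole with the methoxy-bearing end. It expected that the endo meta path would lie a little below the exo meta path. In the ortho pair the endo approach should force the pyridylmethyl group toward the methoxy group on C1. The forecaster expected that the exo ortho path would lie below the endo ortho path.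

The level is ωB97M-V/def2-TZVP//B3LYP-D3(BJ)/def2-SVP in the gas phase, the energies are given in electronic energy and a barrier is counted from the separated molecules, unless something else is named. Concerning the order of the barriers, the blind forecast that the barriers would rise in the order the endo meta path, the exo meta path, the exo ortho path and the endo ortho path holds as far as the calculation tells them apart: in rising order of the barrier in electronic energy above the separated molecules at ωB97M-V/def2-TZVP//B3LYP-D3(BJ)/def2-SVP in the gas phase: the exo meta path, 16.2 kcal/mol, and the endo meta path, 16.3 kcal/mol, about the same; the endo ortho path, 26.7 kcal/mol, and the exo ortho path, 27.3 kcal/mol, about the same.

Each transition state holds a ring of six reacting atoms, and the two forming bonds are the place to look next. For the meta pairing the optimised structures have lengths of 2.00 Å for C4-C5 and 2.19 Å for C1-O2 at the transition state of the exo meta path and lengths of 1.92 Å for C4-C5 and 2.25 Å for C1-O2 at the transition state of the endo meta path. The ortho pairing comes with lengths of 2.06 Å for C1-C5 and 1.95 Å for C4-O2 at the transition state of the exo ortho path and lengths of 2.06 Å for C1-C5 and 1.99 Å for C4-O2 at the transition state of the endo ortho path.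

Bond orders are Wiberg bond orders in the IAO basis, at B3LYP-D3(BJ)/def2-SVP. With that measure, how far have the forming bonds come? For the meta pairing, the two forming bonds have made 37% of their change in bond order on average at the transition state of the exo meta path, and the two forming bonds have made 38% of their change in bond order on average at the transition state of the endo meta path. For the ortho pairing, the two forming bonds have made 45% of their change in bond order on average at the transition state of the exo ortho path, and the two forming bonds have made 44% of their change in bond order on average at the transition state of the endo ortho path. On the position along the path, the transition state of the exo meta path is early, and the transition state of the endo meta path is early. Likewise, the transition state of the exo ortho path is central, and the transition state of the endo ortho path is central.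

The two forming bonds can also be set against each other. The meta structures have a synchronicity of 0.64 at the transition state of the exo meta path and a synchronicity of 0.59 at the transition state of the endo meta path. The ortho structures have a synchronicity of 0.95 at the transition state of the exo ortho path and a synchronicity of 0.92 at the transition state of the endo ortho path. Within the meta pair, at the transition state of the exo meta path, C4-C5 is further along than C1-O2, and at the transition state of the endo meta path, C1-O2 is less advanced than C4-C5.

Now the gaps. Inside the meta pair, the barrier in electronic energy above the separated molecules at ωB97M-V/def2-TZVP//B3LYP-D3(BJ)/def2-SVP in the gas phase of the endo meta path and that of the exo meta path lie 0.1 kcal/mol apart, which counts as about the same. Accordingly, the exo meta path and the endo meta path lie too close to name a winner. Across the two pairings, the barrier in electronic energy above the separated molecules at ωB97M-V/def2-TZVP//B3LYP-D3(BJ)/def2-SVP in the gas phase of the exo meta path lies 11.1 kcal/mol below that of the exo ortho path. For the other ortho path, the barrier in electronic energy above the separated molecules at ωB97M-V/def2-TZVP//B3LYP-D3(BJ)/def2-SVP in the gas phase of the exo meta path lies 10.5 kcal/mol below that of the endo ortho path.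

Next come the products of the four paths. In rising order of the reaction energy in electronic energy between the separate, relaxed molecules of the two sides at ωB97M-V/def2-TZVP//B3LYP-D3(BJ)/def2-SVP in the gas phase: the exo meta path, -34.1 kcal/mol; the endo meta path, -31.3 kcal/mol; the exo ortho path, -24.9 kcal/mol; the endo ortho path, -22.7 kcal/mol.

Does the reaction energy go along with the barrier here?

Among the four paths, in every pair that differs in both, the lower barrier in electronic energy above the separated molecules at ωB97M-V/def2-TZVP//B3LYP-D3(BJ)/def2-SVP in the gas phase goes with the lower reaction energy between the separate, relaxed molecules of the two sides.

And the mean share of the change in bond order at the transition state?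

Among the four paths, in every pair that differs in both, the lower barrier in electronic energy above the separated molecules at ωB97M-V/def2-TZVP//B3LYP-D3(BJ)/def2-SVP in the gas phase goes with the smaller mean share of their change in bond order that the two forming bonds have made at the transition state.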